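`c1ccc([N-:8][N+:2]#[CH:3])cc1.C1C[C:4](=[O:5])C1`

On the left of the drawing stands a chain of three heavy atoms: N8, N2 and C3. A phenyl group sits on N8, which carries a formal negative charge. N8 is bonded to N2, which carries a formal positive charge, and N2 is joined by a triple bond to C3, which also bears one hydrogen. The second molecule holds its carbonyl group inside a four-membered ring. Its carbonyl carbon is C4 and its oxygen is O5. The two ring neighbours of C4 are methylene groups, and C4 bears no hydrogen.

The step as drawn is `c1ccc([N-:8][N+:2]#[CH:3])cc1.C1C[C:4](=[O:5])C1>>c1ccc([N:8]2[N:2]=[CH:3][O:5][C:4]23CCC3)cc1`.

The step drawn here, read from left to right, is a 1,3-dipolar cycloaddition of a nitrile imine to a carbonyl group.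

Two bonds form, C3-O5 and N8-C4. O5-C4 drops to a single bond in the same step. C3-N2 is drawn as a triple bond on the left and as a double bond on the right. On the right, N8 and N2 carry no formal charge. The phenyl group stays on N8 and the hydrogen stays on C3. The atoms N8, N2, C3, O5 and C4 make up the new ring, and C4 is shared between that ring and the old carbon ring.

From here on, energies are given in electronic energy at B3LYP-D3(BJ)/def2-SVP in the gas phase, unless something else is named, and a barrier is counted from the complex of the two partners. Likewise, bond orders are Wiberg bond orders in the IAO basis.

The pairs of atoms to watch along the path are C3 with O5 and N8 with C4. 24% into the stretch of the path in which the bonds change, the electronic energy at B3LYP-D3(BJ)/def2-SVP in the gas phase stands at 11.3 kcal/mol above the complex of the two partners; C3-O5 is 2.14 Å long (bond order 0.17), N8-C4 is 2.38 Å long (0.16).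

Where along the path does the transition state lie? The transition state lies at 35% of the stretch of the path in which the bonds change.

How high does it stand? The calculation gives a barrier of 12.6 kcal/mol in electronic energy above the complex of the two partners at B3LYP-D3(BJ)/def2-SVP in the gas phase. Beside it stands a barrier of 13.9 kcal/mol in electronic energy above the complex of the two partners at ωB97M-V/def2-TZVP//B3LYP-D3(BJ)/def2-SVP in the gas phase.

How far have the bond changes come at that transition state? Judged by how far the bond changes have come at the transition state, 26% on average (under 40% early, over 60% late), the transition state is early; the per cent of the stretch says where it lies on the way, which is another measure. The path runs in one stage.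

How long are C3-O5 and N8-C4 further along the path? 76% into the stretch of the path in which the bonds change, the electronic energy at B3LYP-D3(BJ)/def2-SVP in the gas phase stands at 14.9 kcal/mol below the complex of the two partners; C3-O5 is 1.44 Å long (bond order 0.93), N8-C4 is 1.91 Å long (0.69). At 76% of that stretch the path is not yet at its end: the energy there lies 26.8 kcal/mol above the minimum at the product end of the path. The calculation finds a reaction energy in electronic energy between the minima at the two ends of the path at B3LYP-D3(BJ)/def2-SVP in the gas phase that comes to -41.7 kcal/mol.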